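`COC(=O)C[N+:9](=[CH2:3])[O-:2].N#C/[CH:7]=[CH:6]\C#N`

Good morning, everyone. Look at the bonds C3-C7 and O2-C6 in this reaction: `COC(=O)C[N+:9](=[CH2:3])[O-:2].N#C/[CH:7]=[CH:6]\C#N>>COC(=O)C[N:9]1[CH2:3][C@@H:7](C#N)[C@@H:6](C#N)[O:2]1`. Those two have to be made. C3-N9 drops to a single bond, and C7-C6 drops to a single bond as well.

Take the left side of the arrow, atom by atom. C3 is a methylene end, joined by a double bond to N9. N9 carries a formal positive charge, and O2, bonded to it, carries a formal negative charge. The third group on N9 is a methylene bearing the ester group. In the partner, C7 and C6 are joined by a double bond, and each of them bears one cyano group.

Now the right side. Count round the new ring and you get five atoms: N9, C3, C7, C6 and O2. In `COC(=O)C[N:9]1[CH2:3][C@@H:7](C#N)[C@@H:6](C#N)[O:2]1`, neither N9 nor O2 carries a formal charge. As drawn, from left to right, this step is a 1,3-dipolar cycloaddition of a nitrone to an alkene. The transition state of this step is endo, with the cyano group as the reference group.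

A note for your margin: unless the sentence names something else, read every energy as electronic energy at B3LYP-D3(BJ)/def2-SVP in the gas phase and every barrier as measured from the complex of the two partners. And a second note: by bond order is meant the Wiberg bond order in the IAO basis.

Now walk along the path with me, starting from the reactant end. Put your finger on C3 and C7, then on O2 and C6: the point at 2% of the stretch of the path in which the bonds change has an electronic energy at B3LYP-D3(BJ)/def2-SVP in the gas phase of 3.5 kcal/mol above the complex of the two partners, with 2.69 Å for C3-C7 (bond order 0.08), 2.44 Å for O2-C6 (0.10).

Where does the transition state lie? 50% of the stretch of the path in which the bonds change lies before the transition state. There is a second way of placing it: the two forming bonds have made 40% of their change in bond order at the transition state, on average: by that measure (under 40% early, over 60% late) it is central; where it lies on the way, in per cent of the stretch, is another measure.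

How high does it stand? The calculation gives a 10.9 kcal/mol barrier above the complex of the two partners, in electronic energy at B3LYP-D3(BJ)/def2-SVP in the gas phase, and beside that stands a 12.0 kcal/mol barrier above the complex of the two partners, in electronic energy at ωB97M-V/def2-TZVP//B3LYP-D3(BJ)/def2-SVP in the gas phase.

What do you find at C3, C7, O2 and C6 in the middle of the stretch? The point at 50% of the stretch of the path in which the bonds change has an electronic energy at B3LYP-D3(BJ)/def2-SVP in the gas phase of 10.9 kcal/mol above the complex of the two partners, with 2.12 Å for C3-C7 (bond order 0.42), 2.05 Å for O2-C6 (0.38).

The path runs in one stage.

Keep your finger on C3-C7 and O2-C6 and move on: the point at 100% of the stretch of the path in which the bonds change has an electronic energy at B3LYP-D3(BJ)/def2-SVP in the gas phase of 11.9 kcal/mol below the complex of the two partners, with 1.60 Å for C3-C7 (bond order 0.91), 1.53 Å for O2-C6 (0.88). The path goes on beyond the point at 100% of that stretch: the energy there is still 3.2 kcal/mol above the minimum at the product end of the path. The calculation gives a reaction energy that comes to -15.1 kcal/mol between the minima at the two ends of the path, in electronic energy at B3LYP-D3(BJ)/def2-SVP in the gas phase. On the same geometries the more reliable ωB97M-V/def2-TZVP gives this step a reaction energy of -24.5 kcal/mol.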